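`C[C:5]1(C)[C:4](=O)[O:8][C@@H:9]1c1ccncc1`

What does exchanging the group on C9, 4-pyridyl for 2-methoxyphenyl, do to the barrier for the loss of carbon dioxide from a four-membered lactone ring, and what does each transition state look like?

The two reactants are `C[C:5]1(C)[C:4](=O)[O:8][C@@H:9]1c1ccncc1` and `COc1ccccc1[C@H:9]1[O:8][C:4](=O)[C:5]1(C)C`. In each, the ring consists of C4, C5, C9 and O8. C4 is the carbonyl carbon, C5 bears two methyl groups, and C9 bears a hydrogen and the aryl group. C5-C4 breaks and C9-O8 breaks. C5-C9 rises to a double bond. O8-C4 rises to a double bond. The products are `C[C:5](C)=[CH:9]c1ccncc1` or `COc1ccccc1[CH:9]=[C:5](C)C`, each with `O=[C:4]=[O:8]`. The group that varies sits directly on a reacting atom: C9 loses its bond to O8 and ends in the double bond to C5. In the 2-methoxyphenyl member, the methoxy group stands on the ring carbon next to the one joined to C9. In the 4-pyridyl member, the ring nitrogen stands opposite the carbon joined to C9.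

The forecaster reasoned that positive charge would gather on C9 as C9-O8 loosened. It reasoned that the barrier would answer mainly to how well the group on C9 could carry that charge. The methoxy oxygen should feed electron density into its ring and support C9. The 4-pyridyl ring should pull density away from C9. The forecaster expected the 2-methoxyphenyl member to have the lower barrier, with a gap well beyond the noise of the method.

Barriers are counted from the reactant at its lowest located minimum; unless something else is named they are given in electronic energy, in the gas phase, at ωB97M-V/def2-TZVP//B3LYP-D3(BJ)/def2-SVP. On the direction of the effect, the blind forecast that the 2-methoxyphenyl member would have the lower barrier holds: the barrier in electronic energy above the reactant at its lowest located minimum at ωB97M-V/def2-TZVP//B3LYP-D3(BJ)/def2-SVP in the gas phase for the 2-methoxyphenyl member, 44.0 kcal/mol, is lower than that for the 4-pyridyl member, 45.7 kcal/mol. The blind forecast of 4.0 kcal/mol for the gap by which the 2-methoxyphenyl member would lie below the other, both barriers taken in electronic energy above the reactant at its lowest located minimum at ωB97M-V/def2-TZVP//B3LYP-D3(BJ)/def2-SVP in the gas phase, came out 2.3 kcal/mol too large. Stated from one member to the other, the barrier in electronic energy above the reactant at its lowest located minimum at ωB97M-V/def2-TZVP//B3LYP-D3(BJ)/def2-SVP in the gas phase of the 2-methoxyphenyl member lies 1.7 kcal/mol below that of the 4-pyridyl member.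

The transition states come next. Charges are IAO charges and bond orders are Wiberg bond orders in the IAO basis, at B3LYP-D3(BJ)/def2-SVP. The atom that carries the varied group is C9, and the bond it gives up is C9-O8, to be set against the second breaking bond, C5-C4. C9-O8 is further along than C5-C4 at the transition state of the 4-pyridyl member, and at the transition state of the 2-methoxyphenyl member, C9-O8 is further along than C5-C4.

How far the step has got overall is the next question. The two members are about the same in the mean share of their change in bond order that the two breaking bonds have made, the charge on C5 and the charge on C9, all at the transition state. The transition state is central in both members. How evenly do the bonds change? In the calculation, the synchronicity at the transition state of the 2-methoxyphenyl member, 0.52, is smaller than that at the transition state of the 4-pyridyl member, 0.65.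

C4 and O8 are the atoms that leave as carbon dioxide. The 4-pyridyl member has a charge of 0.56 e on C4 at the transition state of the 4-pyridyl member and a charge of -0.52 e on O8. The 2-methoxyphenyl member has a charge of 0.54 e on C4 at the transition state of the 2-methoxyphenyl member and a charge of -0.54 e on O8.

Where the step ends is read from the separated products: the reaction energy in electronic energy between the separate, relaxed molecules of the two sides at ωB97M-V/def2-TZVP//B3LYP-D3(BJ)/def2-SVP in the gas phase for the 2-methoxyphenyl member, -6.2 kcal/mol, is higher than that for the 4-pyridyl member, -9.4 kcal/mol. A last comparison concerns the level used for the geometries: the barrier in electronic energy above the reactant at its lowest located minimum at B3LYP-D3(BJ)/def2-SVP in the gas phase for the 4-pyridyl member, 39.3 kcal/mol, is higher than that for the 2-methoxyphenyl member, 37.2 kcal/mol.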